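Two bonds have to be made in `COC(=O)[C:7]#[N+:1][O-:8].O=S(=O)(c1ccc(Cl)cc1)[C:6]#[N:2]>>COC(=O)[c:7]1[n:1][o:8][c:6](S(=O)(=O)c2ccc(Cl)cc2)[n:2]1`: C7-N2 and O8-C6. As drawn, from left to right, this step is a 1,3-dipolar cycloaddition of a nitrile oxide to a cyano group. The nitrile oxide `COC(=O)[C:7]#[N+:1][O-:8]` contains a chain of three atoms: C7 is triple-bonded to N1, and N1 is singly bonded to O8. N1 carries the formal positive charge and O8 the formal negative charge. C7 also bears a methyl ester group, attached through the carbonyl carbon of the ester. In the second reactant, `[N:2]#[C:6]S(=O)(=O)c1ccc(Cl)cc1`, C6 is triple-bonded to N2 and singly bonded to the sulfur of a sulfonyl group. The other substituent on that sulfur is a benzene ring with a chlorine atom para to the sulfur. The product `COC(=O)[c:7]1[n:1][o:8][c:6](S(=O)(=O)c2ccc(Cl)cc2)[n:2]1` is one neutral molecule containing a five-membered ring of C7, N1, O8, C6 and N2. The new bond C7-N2 joins the nitrile oxide carbon to the cyano nitrogen, and the new bond O8-C6 joins the nitrile oxide oxygen to the cyano carbon. No bond is broken outright as drawn: C7-N1 and N2-C6, triple in the reactants, are drawn as double bonds in the ring. The ester group stands on C7, between N1 and N2, and the sulfonyl group stands on C6, between O8 and N2.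

The comparison is of electronic energies in the gas phase; the two levels differ in how the energy is computed, not in the structures: the geometries are those of B3LYP-D3(BJ)/def2-SVP; a reaction energy is the difference between the separate, relaxed molecules of the two sides. From B3LYP-D3(BJ)/def2-SVP to ωB97M-V/def2-TZVP this step's reaction energy goes from -56.0 kcal/mol to -61.1 kcal/mol: a shift of -5.1 kcal/mol. For this class (67 counted steps), the same change of level shifts the reaction energy by -4.7 kcal/mol in the median, by -5.3 kcal/mol to -3.6 kcal/mol in eight of ten; this step, not one of those counted, lies inside that span. Given a further step of the class, the reaction energy at ωB97M-V/def2-TZVP is estimated as the one at B3LYP-D3(BJ)/def2-SVP less 4.7 kcal/mol, allowing 1.1 kcal/mol, that span's farthest reach from its median; what the margin covers is the shift's spread among the counted steps, not the error of either level. This step by the rule: -56.0 kcal/mol less 4.7 kcal/mol comes to -60.7 kcal/mol; the value computed at ωB97M-V/def2-TZVP is -61.1 kcal/mol, 0.4 kcal/mol away, inside the margin; taken over unchanged, the value at B3LYP-D3(BJ)/def2-SVP would lie 5.1 kcal/mol from the one at ωB97M-V/def2-TZVP.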